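Start with the drawing: `C/[N:3]=[C:2](\C)[O:9][c:4]1ccccc1Cl>>C[N:3]([C:2](C)=[O:9])[c:4]1ccccc1Cl`. What sits around the reacting atoms? N3 carries a methyl group and is double-bonded to C2. C2 carries a second methyl group and is joined to O9, and O9 ties it to C4 of a benzene ring. A chlorine stands on the ring carbon next to C4. Now compare the two sides. You can see that C4-N3 forms and C4-O9 breaks, while C2-N3 drops to a single bond and O9-C2 rises to a double bond.

The step drawn here, read from left to right, is a Chapman rearrangement.

What would you estimate from the structures alone? The forecaster pictured N3, C2, O9 and C4 all partially bonded at the saddle point. That should be costly, since C4 would have to become tetrahedral and the ring would lose stabilisation. The forecaster judged that the chlorine would help the ring carry negative charge. The forecaster argued that the product would be a true amide with its nitrogen lone pair delocalised into the carbonyl. The step should run downhill, since the aryl-nitrogen bond formed should outweigh the aryl-oxygen bond broken once that gain is counted.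

So how high is the climb? Energies are given in electronic energy at ωB97M-V/def2-TZVP//B3LYP-D3(BJ)/def2-SVP in the gas phase, unless something else is named, and a barrier is counted from the reactant at its lowest located minimum. The calculation arrives at a barrier in electronic energy above the reactant at its lowest located minimum at ωB97M-V/def2-TZVP//B3LYP-D3(BJ)/def2-SVP in the gas phase that comes to 39.6 kcal/mol. On the height of the climb, the blind forecast of 39.0 kcal/mol for the barrier in electronic energy above the reactant at its lowest located minimum at ωB97M-V/def2-TZVP//B3LYP-D3(BJ)/def2-SVP in the gas phase lies 0.6 kcal/mol under the calculated value and counts as a hit.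

Is that the only number you can quote for this saddle point? Go through the kinds of energy in turn. In line behind the bare value stands a barrier in electronic energy with zero-point energy above the reactant at its lowest located minimum at ωB97M-V/def2-TZVP//B3LYP-D3(BJ)/def2-SVP in the gas phase that comes to 38.2 kcal/mol. Enthalpy comes next, with a barrier in enthalpy above the reactant at its lowest located minimum at ωB97M-V/def2-TZVP//B3LYP-D3(BJ)/def2-SVP in the gas phase that comes to 38.0 kcal/mol. The harmonic treatment then brings a barrier in free energy (harmonic, 1 atm) above the reactant at its lowest located minimum at ωB97M-V/def2-TZVP//B3LYP-D3(BJ)/def2-SVP in the gas phase that comes to 38.8 kcal/mol.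

What about the soft vibrations? The treatment of low modes after Grimme gives each vibration an entropy between that of a harmonic oscillator and that of a free rotor, the softer the vibration the closer to the rotor, while zero-point energy and enthalpy stay harmonic. With that treatment you reach a barrier in free energy (low modes after Grimme, 1 atm) above the reactant at its lowest located minimum at ωB97M-V/def2-TZVP//B3LYP-D3(BJ)/def2-SVP in the gas phase that comes to 38.4 kcal/mol. And the standard state? You now read a barrier in free energy (harmonic, 1 M) above the reactant at its lowest located minimum at ωB97M-V/def2-TZVP//B3LYP-D3(BJ)/def2-SVP in the gas phase that comes to 38.8 kcal/mol and a barrier in free energy (low modes after Grimme, 1 M) above the reactant at its lowest located minimum at ωB97M-V/def2-TZVP//B3LYP-D3(BJ)/def2-SVP in the gas phase that comes to 38.4 kcal/mol.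

Now turn to the level of theory. With the saddle point and the minima on both sides kept as optimised at B3LYP-D3(BJ)/def2-SVP, the barrier in electronic energy above the reactant at its lowest located minimum in the gas phase comes to 38.9 kcal/mol at B3LYP-D3(BJ)/def2-SVP, 42.5 kcal/mol at M06-2X/6-31G(d), 37.2 kcal/mol at PBE0-D3(BJ)/def2-TZVP, 39.6 kcal/mol at ωB97X-D/def2-TZVP and 39.6 kcal/mol at ωB97M-V/def2-TZVP. How far does each one shift? In electronic energy in the gas phase, the change from B3LYP-D3(BJ)/def2-SVP to M06-2X/6-31G(d)//B3LYP-D3(BJ)/def2-SVP raises the barrier, counted from the reactant at its lowest located minimum, by 3.6 kcal/mol. On the same footing, in electronic energy in the gas phase, the change from B3LYP-D3(BJ)/def2-SVP to PBE0-D3(BJ)/def2-TZVP//B3LYP-D3(BJ)/def2-SVP lowers the barrier, counted from the reactant at its lowest located minimum, by 1.7 kcal/mol. Finally, in electronic energy in the gas phase, the change from B3LYP-D3(BJ)/def2-SVP to ωB97X-D/def2-TZVP//B3LYP-D3(BJ)/def2-SVP moves the barrier, counted from the reactant at its lowest located minimum, by 0.7 kcal/mol, which counts as about the same.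

Where does the step lead? The path ends on a -17.1 kcal/mol reaction energy in electronic energy between the minima at the two ends of the path at ωB97M-V/def2-TZVP//B3LYP-D3(BJ)/def2-SVP in the gas phase. The calculation also carries a -18.3 kcal/mol reaction energy in electronic energy between the minima at the two ends of the path at B3LYP-D3(BJ)/def2-SVP in the gas phase. Beside them stands a -19.9 kcal/mol reaction energy in electronic energy between the separate, relaxed molecules of the two sides at ωB97M-V/def2-TZVP//B3LYP-D3(BJ)/def2-SVP in the gas phase. The blind forecast of -18.0 kcal/mol for the reaction energy in electronic energy between the separate, relaxed molecules of the two sides at ωB97M-V/def2-TZVP//B3LYP-D3(BJ)/def2-SVP in the gas phase lies 1.9 kcal/mol over the calculated value and counts as a hit.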